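`CCC[C:4]#[N+:1][S-:8].CS[C:9](C)=[CH2:3]`

We start at the board with the bonds: C4-C3 and S8-C9 have to be made, C3-C9 drops to a single bond, and C4-N1 is drawn triple on the left and double on the right, all in `CCC[C:4]#[N+:1][S-:8].CS[C:9](C)=[CH2:3]>>CCC[C:4]1=[N:1][S:8][C@@:9](C)(SC)[CH2:3]1`. The step drawn here, read from left to right, is a 1,3-dipolar cycloaddition of a nitrile sulfide to an alkene.

Let us read the left side slowly. The nitrile sulfide carries a propyl chain on C4, C4 is joined to N1, and N1 holds S8, with a formal plus on N1 and a formal minus on S8. The alkene has a terminal methylene, C3, joined by its double bond to C9, and C9 bears a methyl group and a methylthio group. C4 and S8 belong to the nitrile sulfide, C3 and C9 to the alkene, so each new bond runs from one partner to the other.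

The product is drawn with a five-membered ring. Going round it, we pass C4, N1, S8, C9 and C3. C9 is drawn as a stereocentre, bearing S8, C3, the methyl group and the methylthio group.

What we want to settle is where the transition state lies, how high the barrier is, and in what sequence C4-C3 and S8-C9 change. We need our conventions on the board. Unless something else is named, an energy here is an electronic energy at B3LYP-D3(BJ)/def2-SVP in the gas phase, and a barrier is counted from the complex of the two partners. Bond orders are Wiberg bond orders in the IAO basis and charges are IAO charges.

Now we walk the path from the reactant end. The two distances to watch are C4-C3 and S8-C9. 26% into the stretch of the path in which the bonds change, the electronic energy at B3LYP-D3(BJ)/def2-SVP in the gas phase stands at 13.7 kcal/mol above the complex of the two partners; C4-C3 is 2.15 Å long (bond order 0.32), S8-C9 is 3.08 Å long (0.17). Where does the transition state lie? The transition state comes at 27% of the stretch of the path in which the bonds change. Judged by how far the bond changes have come, the transition state is early.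

How high is that transition state? The calculation gives a 13.7 kcal/mol barrier in electronic energy above the complex of the two partners at B3LYP-D3(BJ)/def2-SVP in the gas phase. Beside that barrier comes a 17.9 kcal/mol barrier in electronic energy above the complex of the two partners at ωB97M-V/def2-TZVP//B3LYP-D3(BJ)/def2-SVP in the gas phase.

Do C4-C3 and S8-C9 change together or one after the other? Along the path C4-C3 changes before S8-C9. C4-C3 is half changed at 34% of the stretch of the path in which the bonds change, and S8-C9 is half changed at 53% of that stretch.

We move on along the path and read C4-C3 and S8-C9 once more. 74% into the stretch of the path in which the bonds change, the electronic energy at B3LYP-D3(BJ)/def2-SVP in the gas phase stands at 10.7 kcal/mol below the complex of the two partners; C4-C3 is 1.56 Å long (bond order 0.94), S8-C9 is 2.49 Å long (0.64). The point at 74% of that stretch is not the path's end: its energy stands 21.8 kcal/mol above the minimum at the product end of the path. The step comes out with a reaction energy in electronic energy between the minima at the two ends of the path at B3LYP-D3(BJ)/def2-SVP in the gas phase that comes to -32.5 kcal/mol. With the geometries unchanged, a better level, ωB97M-V/def2-TZVP, gives this step a reaction energy of -40.7 kcal/mol.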